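Look at the groups around the reacting atoms in `C[C:4](=[O:7])[C:3](C1CCC1)=[C:8]=[O:6].C[CH:5]=[O:10]>>C[C:4]1=[C:3](C2CCC2)[C:8](=[O:6])[O:10][C@H:5](C)[O:7]1`. C4 carries a methyl group and is double-bonded to O7. Its neighbour C3 carries a cyclobutyl group, a four-membered ring with no bond on the list of changes. C8, next to C3, has two double bonds, one to C3 and one to O6. In the second molecule, acetaldehyde, C5 carries a methyl group and a hydrogen and is double-bonded to O10.

As drawn, from left to right, this step is a [4+2] cycloaddition of an alpha-oxoketene with a carbonyl compound to a 1,3-dioxin-4-one.

What do you have to work with on the left? In the first molecule you can trace a chain of four atoms: O7, C4, C3 and C8. The second molecule brings a pair of atoms, C5 and O10. Which bonds form between the two molecules? There are two, and you can read them straight from the labels: O7-C5 and C8-O10. Each end of the chain therefore meets one atom of the pair.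

What happens to the bonds inside the chain and the pair? O7-C4 drops to a single bond, and so does C3-C8. C5-O10 also drops to a single bond, while C4-C3 rises to a double bond. Does any hydrogen move? No: C5 has its hydrogen on both sides of the reaction.

And what is new in the product? You now have a six-membered ring with two ring oxygens, and its carbon-carbon double bond carries the methyl group and the cyclobutyl group. O6 lies outside that ring, as the carbonyl oxygen on C8. C5, now bonded to O7 and O10, is drawn as a stereocentre.

The geometries come from B3LYP-D3(BJ)/def2-SVP; the barriers, electronic energies in the gas phase, count from the separated molecules.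

This step's barrier reads 2.4 kcal/mol at B3LYP-D3(BJ)/def2-SVP and 6.3 kcal/mol at B3LYP-D3(BJ)/def2-TZVP, a move by +3.9 kcal/mol.

For that change the class's median is +4.4 kcal/mol over 67 steps computed alike; eight of ten lie between +3.5 kcal/mol and +5.4 kcal/mol; this step lies inside that span.

In eight of ten or more of these steps the class's median, added to the barrier at B3LYP-D3(BJ)/def2-SVP, gave the barrier at B3LYP-D3(BJ)/def2-TZVP to within 1.0 kcal/mol: on a next step of the class computed alike allow for that much.

For this step too the sum came within the allowance: 6.8 kcal/mol, 0.5 kcal/mol from its barrier at B3LYP-D3(BJ)/def2-TZVP; with nothing added the two barriers lie 3.9 kcal/mol apart; this step is one of the 67 steps counted.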